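`O=C1CC[N+:7](=[CH2:5])[N-:9]1.Cl[C:3]#[CH:2]`

I need two new bonds, C5-C3 and N9-C2, in this step: `O=C1CC[N+:7](=[CH2:5])[N-:9]1.Cl[C:3]#[CH:2]>>O=C1CC[N:7]2[CH2:5][C:3](Cl)=[CH:2][N:9]12`. The step drawn here, read from left to right, is a 1,3-dipolar cycloaddition of an azomethine imine to an alkyne.

I start with the left partner, `O=C1CC[N+:7](=[CH2:5])[N-:9]1`. It is a five-membered ring. N7 and N9 are bonded to each other in that ring. N7 carries the plus charge and N9 the minus charge. C5 is a methylene carbon outside the ring, double-bonded to N7. N9 is also bonded to the carbonyl carbon. Now the other partner, `Cl[C:3]#[CH:2]`. C3 holds the chlorine. C2 holds the hydrogen. These two carbons share a triple bond. So each partner offers two reacting ends: C5 and N9 on one side, C3 and C2 on the other. I pair them as drawn. C5 goes to C3. N9 goes to C2.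

Now the right side, `O=C1CC[N:7]2[CH2:5][C:3](Cl)=[CH:2][N:9]12`. C5-N7 drops to a single bond. C3-C2 is drawn triple on the left and double on the right. The chlorine stays on C3. The formal charges are gone. The new ring holds N7, C5, C3, C2 and N9. The product has two five-membered rings, and they share the nitrogen-nitrogen bond. The carbonyl group and the two ring methylene groups are drawn alike on both sides.

That settles the drawing. I want energies and bond orders now. Unless something else is named, barriers are counted from the complex of the two partners and given in electronic energy, in the gas phase, at B3LYP-D3(BJ)/def2-SVP. Bond orders are Wiberg bond orders in the IAO basis.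

I watch C5-C3 and N9-C2 on the climb. At 26% of the stretch of the path in which the bonds change, the electronic energy at B3LYP-D3(BJ)/def2-SVP in the gas phase is 12.3 kcal/mol above the complex of the two partners, with C5-C3 at 2.33 Å (bond order 0.22), N9-C2 at 2.35 Å (0.19).

Where does the transition state lie? 33% of the stretch of the path in which the bonds change lies before the transition state. How high does it stand? The calculation gives a barrier of 12.8 kcal/mol in electronic energy above the complex of the two partners at B3LYP-D3(BJ)/def2-SVP in the gas phase, and beside it stands a barrier of 15.5 kcal/mol in electronic energy above the complex of the two partners at ωB97M-V/def2-TZVP//B3LYP-D3(BJ)/def2-SVP in the gas phase. How far have the forming bonds changed there? At the transition state the two forming bonds stand, on average, at 27% of their change in bond order; under 40% counts as early and over 60% as late, so it is early; the per cent of the stretch measures something else, the place on the way. Along the path the bonds change in one stage.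

On the other side of the transition state I look at C5-C3 and N9-C2 again. At 74% of the stretch of the path in which the bonds change, the electronic energy at B3LYP-D3(BJ)/def2-SVP in the gas phase is 16.6 kcal/mol below the complex of the two partners, with C5-C3 at 1.63 Å (bond order 0.90), N9-C2 at 1.90 Å (0.72). The point at 74% of that stretch is not the path's end: its energy stands 42.4 kcal/mol above the minimum at the product end of the path. The step has a reaction energy that comes to -59.0 kcal/mol in electronic energy between the minima at the two ends of the path at B3LYP-D3(BJ)/def2-SVP in the gas phase.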